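I start with the drawing: `CC(=O)OC[C:5]([C:2](C)=[CH2:4])=[N+:6]=[N-:7]>>CC(=O)OC[C:5]1=[C:2](C)[CH2:4][N:7]=[N:6]1`. C5 carries the diazo group and an acetoxymethyl group. C2 sits next to it, with a methyl group and the methylene carbon C4 doubly bonded to it. N7 is the terminal nitrogen of the diazo group, and N6 is the inner one. One bond must form: C4-N7 closes the chain. The product has a five-membered ring. C2-C5 gains double-bond character. C4-C2 drops to a single bond, and so does C5-N6. That settles the connectivity, and I move on.

As drawn, from left to right, this step is a 1,5-electrocyclisation of a vinyldiazo compound to a 3H-pyrazole.

Now the expectation from the structures alone. The forecaster assumed the remote ester group to be a spectator. It reasoned that the charge-separated reactant was already pre-organised. The forecaster thought the electrons would flow easily into the nitrogen-nitrogen bond. It expected a barrier below that of a thermal ring closure of a neutral polyene. The forecaster reasoned that trading the diazo function for a new sigma bond should be clearly downhill. It mistakenly argued that the count of pi bonds would stay the same, when in fact a pi bond is given up for the new sigma bond.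

I need an energy now. The level is ωB97M-V/def2-TZVP//B3LYP-D3(BJ)/def2-SVP in the gas phase and the energies are given in electronic energy, unless something else is named; a barrier is counted from the reactant at its lowest located minimum. For this ring closure, the calculation finds a 24.9 kcal/mol barrier in electronic energy above the reactant at its lowest located minimum at ωB97M-V/def2-TZVP//B3LYP-D3(BJ)/def2-SVP in the gas phase. On the height of that climb, the blind forecast of 19.0 kcal/mol for the barrier in electronic energy above the reactant at its lowest located minimum at ωB97M-V/def2-TZVP//B3LYP-D3(BJ)/def2-SVP in the gas phase came out 5.9 kcal/mol too low.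

Next I keep the geometries and swap the functional. The barrier in electronic energy above the reactant at its lowest located minimum in the gas phase, always with the saddle point and the minima on both sides as optimised at B3LYP-D3(BJ)/def2-SVP, comes to 24.4 kcal/mol at B3LYP-D3(BJ)/def2-SVP, 27.2 kcal/mol at M06-2X/6-311+G(d,p), 25.4 kcal/mol at ωB97X-D/6-311+G(d,p) and 24.9 kcal/mol at ωB97M-V/def2-TZVP. I check the shifts one at a time. In electronic energy in the gas phase, the change from B3LYP-D3(BJ)/def2-SVP to M06-2X/6-311+G(d,p)//B3LYP-D3(BJ)/def2-SVP raises the barrier, counted from the reactant at its lowest located minimum, by 2.8 kcal/mol. In electronic energy in the gas phase, the change from B3LYP-D3(BJ)/def2-SVP to ωB97X-D/6-311+G(d,p)//B3LYP-D3(BJ)/def2-SVP moves the barrier, counted from the reactant at its lowest located minimum, by 1.0 kcal/mol, which counts as about the same.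

Where does the step lead? The ring closure has a reaction energy of -16.7 kcal/mol in electronic energy between the minima at the two ends of the path at ωB97M-V/def2-TZVP//B3LYP-D3(BJ)/def2-SVP in the gas phase. I also note a reaction energy of -10.2 kcal/mol in electronic energy between the minima at the two ends of the path at B3LYP-D3(BJ)/def2-SVP in the gas phase. The separated molecules show a reaction energy of -15.9 kcal/mol in electronic energy between the separate, relaxed molecules of the two sides at ωB97M-V/def2-TZVP//B3LYP-D3(BJ)/def2-SVP in the gas phase. The blind forecast of -25.0 kcal/mol for the reaction energy in electronic energy between the separate, relaxed molecules of the two sides at ωB97M-V/def2-TZVP//B3LYP-D3(BJ)/def2-SVP in the gas phase came out 9.1 kcal/mol too low.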